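Student: How high is the barrier for this fragmentation, and how far does the number depend on the level of theory it is quoted at?

Start with the bonds, read from the labelled reaction `N[C@H:1]([CH:3]=O)[CH2:9][NH2:2]>>N[CH:1]=[CH2:9].O=[CH:3][NH2:2]`. In `N[C@H:1]([CH:3]=O)[CH2:9][NH2:2]` the carbon C1 carries an amino group, the aldehyde carbon C3 and the methylene carbon C9, and C9 carries the nitrogen N2. On the product side N2 is attached to C3 in `O=[CH:3][NH2:2]`, and C1 and C9 remain joined in `N[CH:1]=[CH2:9]`. That means N2-C3 forms. C1-C3 breaks, and C9-N2 breaks as well. C1-C9 rises to a double bond. The aldehyde oxygen stays on C3 throughout, and the amino group on C1 stays where it is.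

The four labelled atoms are C1, C3, N2 and C9, and at the saddle point the reacting atoms form a ring of four atoms. The saddle point and the minima on both sides of it were optimised at B3LYP-D3(BJ)/def2-SVP in the gas phase; the other two levels are single points on those same structures.

What is open, then? How much energy does it take to reach that four-membered arrangement? What does each of the other two levels say about the same climb? And where do the products end up relative to the starting aldehyde?

Before any value, the convention: energies are given in electronic energy at B3LYP-D3(BJ)/def2-SVP in the gas phase, unless something else is named, and a barrier is counted from the minimum at the reactant end of the path.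

For the geometry's own level, the optimised structures yield a 57.7 kcal/mol barrier in electronic energy above the minimum at the reactant end of the path at B3LYP-D3(BJ)/def2-SVP in the gas phase. The two ends of the path are separated by a reaction energy in electronic energy between the minima at the two ends of the path at B3LYP-D3(BJ)/def2-SVP in the gas phase that comes to -13.9 kcal/mol.

Next take the single points without the dispersion term in the name, which yield a 57.8 kcal/mol barrier in electronic energy above the minimum at the reactant end of the path at B3LYP/def2-SVP//B3LYP-D3(BJ)/def2-SVP in the gas phase. Set against the geometry's own level, in electronic energy in the gas phase, the change from B3LYP-D3(BJ)/def2-SVP to B3LYP/def2-SVP//B3LYP-D3(BJ)/def2-SVP moves the barrier, counted from the minimum at the reactant end of the path, by 0.1 kcal/mol, which counts as about the same. Here the calculation also has a reaction energy in electronic energy between the minima at the two ends of the path at B3LYP/def2-SVP//B3LYP-D3(BJ)/def2-SVP in the gas phase that comes to -16.2 kcal/mol.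

Then comes the third level, where the result is a 61.7 kcal/mol barrier in electronic energy above the minimum at the reactant end of the path at ωB97M-V/def2-TZVP//B3LYP-D3(BJ)/def2-SVP in the gas phase. For the products, this set of single points has a reaction energy in electronic energy between the minima at the two ends of the path at ωB97M-V/def2-TZVP//B3LYP-D3(BJ)/def2-SVP in the gas phase that comes to -8.6 kcal/mol. As for the shift of the climb, in electronic energy in the gas phase, the change from B3LYP-D3(BJ)/def2-SVP to ωB97M-V/def2-TZVP//B3LYP-D3(BJ)/def2-SVP raises the barrier, counted from the minimum at the reactant end of the path, by 3.9 kcal/mol.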